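`CO[C:2](=O)[CH-:4][N+:9](C)(C)[C@H:1](C)[CH:7]=[CH2:6]`

C4 is drawn with a negative charge. It carries the ester group through C2, and it is bonded to the positively charged N9. N9 also holds two methyl groups and C1. C1 is a stereocentre with a methyl group and a vinyl group, made up of C7 and the methylene end C6.

Written out, the step is `CO[C:2](=O)[CH-:4][N+:9](C)(C)[C@H:1](C)[CH:7]=[CH2:6]>>CO[C:2](=O)[C@H:4]([CH2:6]/[CH:7]=[CH:1]/C)[N:9](C)C`.

The step drawn here, read from left to right, is a [2,3]-sigmatropic rearrangement of an allylic sulfonium or ammonium ylide.

C6-C4 forms and C1-N9 breaks. C7-C1 rises to a double bond, and C6-C7 drops to a single bond. In the product, C4 is the stereocentre, and it holds the ester group, the dimethylamino group and the new butenyl chain.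

How high is the barrier of this step? One saddle point can carry several barrier numbers, so which number goes with which kind of energy, level and medium?

The setting, unless another is named: electronic energy, ωB97M-V/def2-TZVP//B3LYP-D3(BJ)/def2-SVP, the gas phase, with a barrier measured from the reactant at its lowest located minimum.

On that footing the step has a barrier of 9.8 kcal/mol at ωB97M-V/def2-TZVP//B3LYP-D3(BJ)/def2-SVP in the gas phase, in electronic energy, above the reactant at its lowest located minimum.

Put in the zero-point energy and the step shows a barrier of 8.5 kcal/mol at ωB97M-V/def2-TZVP//B3LYP-D3(BJ)/def2-SVP in the gas phase, in electronic energy with zero-point energy, above the reactant at its lowest located minimum. Enthalpy comes next, with a barrier of 8.4 kcal/mol at ωB97M-V/def2-TZVP//B3LYP-D3(BJ)/def2-SVP in the gas phase, in enthalpy, above the reactant at its lowest located minimum. Free energy brings a barrier of 8.4 kcal/mol at ωB97M-V/def2-TZVP//B3LYP-D3(BJ)/def2-SVP in the gas phase, in free energy (harmonic, 1 atm), above the reactant at its lowest located minimum.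

The treatment of low modes after Grimme places each vibration's entropy between that of a harmonic oscillator and that of a free rotor, the softer the vibration the closer to the rotor, while zero-point energy and enthalpy stay harmonic.

Treated that way, the step has a barrier of 8.4 kcal/mol at ωB97M-V/def2-TZVP//B3LYP-D3(BJ)/def2-SVP in the gas phase, in free energy (low modes after Grimme, 1 atm), above the reactant at its lowest located minimum. The other standard state gives a barrier of 8.4 kcal/mol at ωB97M-V/def2-TZVP//B3LYP-D3(BJ)/def2-SVP in the gas phase, in free energy (harmonic, 1 M), above the reactant at its lowest located minimum for the harmonic treatment. For the low modes after Grimme it gives a barrier of 8.4 kcal/mol at ωB97M-V/def2-TZVP//B3LYP-D3(BJ)/def2-SVP in the gas phase, in free energy (low modes after Grimme, 1 M), above the reactant at its lowest located minimum.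

The same kinds of energy can also be set against bare electronic energy at the level that supplied the geometries. There, at B3LYP-D3(BJ)/def2-SVP in the gas phase, electronic energy with zero-point energy in place of electronic energy lowers the barrier, counted from the reactant at its lowest located minimum, by 1.3 kcal/mol. Likewise, at B3LYP-D3(BJ)/def2-SVP in the gas phase, free energy (harmonic, 1 atm) in place of electronic energy lowers the barrier, counted from the reactant at its lowest located minimum, by 1.4 kcal/mol.

Now hold the structures still and change the method. Keeping the structures of the saddle point and of the minima on both sides as B3LYP-D3(BJ)/def2-SVP gave them, the barrier in electronic energy above the reactant at its lowest located minimum in the gas phase is 3.5 kcal/mol at B3LYP-D3(BJ)/def2-SVP, 3.4 kcal/mol at B3LYP/6-31G(d), 3.6 kcal/mol at B3LYP-D3(BJ)/def2-TZVP, 5.6 kcal/mol at PBE0-D3(BJ)/def2-SVP and 9.8 kcal/mol at ωB97M-V/def2-TZVP.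

Taking each against the geometry's own level, from B3LYP-D3(BJ)/def2-SVP to B3LYP/6-31G(d)//B3LYP-D3(BJ)/def2-SVP the barrier, counted from the reactant at its lowest located minimum, moves by 0.1 kcal/mol: the two values count as about the same; both barriers are in electronic energy in the gas phase. In the same way, from B3LYP-D3(BJ)/def2-SVP to B3LYP-D3(BJ)/def2-TZVP//B3LYP-D3(BJ)/def2-SVP the barrier, counted from the reactant at its lowest located minimum, moves by 0.1 kcal/mol: the two values count as about the same; both barriers are in electronic energy in the gas phase. Last of the three, from B3LYP-D3(BJ)/def2-SVP to PBE0-D3(BJ)/def2-SVP//B3LYP-D3(BJ)/def2-SVP the barrier, counted from the reactant at its lowest located minimum, rises by 2.1 kcal/mol; both barriers are in electronic energy in the gas phase.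

What does a continuum solvent do to the climb? Going from the gas phase to a conductor-like polarizable continuum model of toluene at B3LYP-D3(BJ)/def2-SVP, in electronic energy, raises the barrier, counted from the reactant at its lowest located minimum, by 1.3 kcal/mol. Next, going from the gas phase to a conductor-like polarizable continuum model of acetonitrile at B3LYP-D3(BJ)/def2-SVP, in electronic energy, raises the barrier, counted from the reactant at its lowest located minimum, by 2.3 kcal/mol. And going from the gas phase to the SMD (solvation model based on density) continuum model of acetonitrile at B3LYP-D3(BJ)/def2-SVP, in electronic energy, raises the barrier, counted from the reactant at its lowest located minimum, by 2.4 kcal/mol.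

Where does the step lead?

The path ends with a reaction energy of -38.9 kcal/mol at ωB97M-V/def2-TZVP//B3LYP-D3(BJ)/def2-SVP in the gas phase, in electronic energy, between the minima at the two ends of the path.

The geometry's own level shows a reaction energy of -40.0 kcal/mol at B3LYP-D3(BJ)/def2-SVP in the gas phase, in electronic energy, between the minima at the two ends of the path.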